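Which bonds have to be made and broken in `CC[O:4][C@:6]1(CC(C)C)[N:1]=[N:3]1>>CC[O:4][C:6]CC(C)C.[N:1]#[N:3]`? C6-N1 and C6-N3 break, and no two atoms that stand apart on the left are joined on the right. On the left, C6, N1 and N3 make up a three-membered ring. N1-N3 is drawn double there, and it rises to a triple bond on the right. What stays on C6? You keep O4 and the branched carbon chain, and these are the two neighbours of C6 in the product. The step drawn here, read from left to right, is a loss of dinitrogen from a diazirine to a carbene.

The saddle point and the minima on both sides were optimised at B3LYP-D3(BJ)/def2-SVP in the gas phase, and every other level you meet here is a single point on those geometries. So you have three questions to ask. How high is the barrier at the geometry's own level? What does each of the other levels give? How far does each of them lie from the geometry's own value? For what follows, energies are given in electronic energy at B3LYP-D3(BJ)/def2-SVP in the gas phase and a barrier is counted from the reactant at its lowest located minimum, unless something else is named.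

Start at the geometry's own level, where the calculation gives a barrier of 27.3 kcal/mol at B3LYP-D3(BJ)/def2-SVP in the gas phase, in electronic energy, above the reactant at its lowest located minimum. Now take the single points, one at a time. The first brings a barrier of 25.5 kcal/mol at B3LYP/6-31G(d)//B3LYP-D3(BJ)/def2-SVP in the gas phase, in electronic energy, above the reactant at its lowest located minimum. With the same basis set and the D3(BJ) term named in the level, you get a barrier of 25.3 kcal/mol at B3LYP-D3(BJ)/6-31G(d)//B3LYP-D3(BJ)/def2-SVP in the gas phase, in electronic energy, above the reactant at its lowest located minimum. Next on the list stands a barrier of 31.2 kcal/mol at M06-2X/6-311+G(d,p)//B3LYP-D3(BJ)/def2-SVP in the gas phase, in electronic energy, above the reactant at its lowest located minimum. The last single point brings a barrier of 33.7 kcal/mol at ωB97X-D/def2-SVP//B3LYP-D3(BJ)/def2-SVP in the gas phase, in electronic energy, above the reactant at its lowest located minimum.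

What about the two ends of the step? The geometry's own level gives a 4.0 kcal/mol reaction energy at B3LYP-D3(BJ)/def2-SVP in the gas phase, in electronic energy, between the separate, relaxed molecules of the two sides. The single points, in the same order, start with a 0.0 kcal/mol reaction energy at B3LYP/6-31G(d)//B3LYP-D3(BJ)/def2-SVP in the gas phase, in electronic energy, between the separate, relaxed molecules of the two sides. Then you have a 4.0 kcal/mol reaction energy at B3LYP-D3(BJ)/6-31G(d)//B3LYP-D3(BJ)/def2-SVP in the gas phase, in electronic energy, between the separate, relaxed molecules of the two sides. After that comes a 0.7 kcal/mol reaction energy at M06-2X/6-311+G(d,p)//B3LYP-D3(BJ)/def2-SVP in the gas phase, in electronic energy, between the separate, relaxed molecules of the two sides. The list closes with a 7.3 kcal/mol reaction energy at ωB97X-D/def2-SVP//B3LYP-D3(BJ)/def2-SVP in the gas phase, in electronic energy, between the separate, relaxed molecules of the two sides.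

Now go back to the barriers and measure the shifts, keeping the same order. Set against B3LYP-D3(BJ)/def2-SVP, B3LYP/6-31G(d)//B3LYP-D3(BJ)/def2-SVP lowers the barrier, counted from the reactant at its lowest located minimum, by 1.8 kcal/mol; both barriers are in electronic energy in the gas phase. Take the next level in the same way: set against B3LYP-D3(BJ)/def2-SVP, B3LYP-D3(BJ)/6-31G(d)//B3LYP-D3(BJ)/def2-SVP lowers the barrier, counted from the reactant at its lowest located minimum, by 2.0 kcal/mol; both barriers are in electronic energy in the gas phase. And the third? Set against B3LYP-D3(BJ)/def2-SVP, M06-2X/6-311+G(d,p)//B3LYP-D3(BJ)/def2-SVP raises the barrier, counted from the reactant at its lowest located minimum, by 3.9 kcal/mol; both barriers are in electronic energy in the gas phase. That leaves one level for you: set against B3LYP-D3(BJ)/def2-SVP, ωB97X-D/def2-SVP//B3LYP-D3(BJ)/def2-SVP raises the barrier, counted from the reactant at its lowest located minimum, by 6.4 kcal/mol; both barriers are in electronic energy in the gas phase. Outside that comparison, ωB97M-V/def2-TZVP, which benchmarks usually find more accurate, gives this step a reaction energy of -3.0 kcal/mol on the same geometries. In electronic energy the step is therefore downhill, not uphill. ωB97M-V/def2-TZVP also gives this step a barrier of 28.5 kcal/mol, though there it is not clearly the better level.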